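`C/[N+:3]([CH2-:5])=[CH:8]/[C:7](C)=O.N#CC[C:4]#[CH:9]`

Two bonds have to be made, C8-C9 and C5-C4, and no bond is drawn as breaking. The reaction as drawn is `C/[N+:3]([CH2-:5])=[CH:8]/[C:7](C)=O.N#CC[C:4]#[CH:9]>>C[N:3]1[CH2:5][C:4](CC#N)=[CH:9][C@H:8]1[C:7](C)=O`. The step drawn here, read from left to right, is a 1,3-dipolar cycloaddition of an azomethine ylide to an alkyne. The ylide `C/[N+:3]([CH2-:5])=[CH:8]/[C:7](C)=O` carries a formal positive charge on N3 and a formal negative charge on the methylene carbon C5. N3 also bears a methyl group and is drawn double-bonded to C8, the carbon that carries the acetyl group through C7. The alkyne `N#CC[C:4]#[CH:9]` has a terminal carbon C9, which bears one hydrogen, and an inner carbon C4, which bears the cyanomethyl group. C9-C4 is drawn as a triple bond in the alkyne and as a double bond in the product `C[N:3]1[CH2:5][C:4](CC#N)=[CH:9][C@H:8]1[C:7](C)=O`, and N3-C8 goes from a double bond to a single bond. In the drawing C5 is joined to C4 and C8 to C9, so a ring closes through N3. The product contains a five-membered ring. It also contains every atom of both reactants, so nothing is lost in this step. The cyano group and the acetyl carbonyl group are drawn alike on both sides, and C8 is a stereocentre in the product.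

What follows is electronic energy at B3LYP-D3(BJ)/def2-SVP in the gas phase, with each barrier counted from the complex of the two partners, wherever nothing else is named. Bond orders are Wiberg bond orders in the IAO basis. The atoms to look at are the two ends of the ylide, C5 and C8, and the two carbons of the alkyne, C4 and C9. For the pairs C8 with C9 and C5 with C4, the calculation has this position: at 1% of the stretch of the path in which the bonds change, the electronic energy at B3LYP-D3(BJ)/def2-SVP in the gas phase is 4.4 kcal/mol above the complex of the two partners, with C8-C9 at 2.75 Å (bond order 0.06), C5-C4 at 2.74 Å (0.07). Where on that stretch does the transition state lie? The transition state is reached at 29% of the stretch of the path in which the bonds change. How high is this transition state? In the calculation the climb comes out as a barrier of 8.8 kcal/mol in electronic energy above the complex of the two partners at B3LYP-D3(BJ)/def2-SVP in the gas phase. Beside it stands a barrier of 10.4 kcal/mol in electronic energy above the complex of the two partners at ωB97M-V/def2-TZVP//B3LYP-D3(BJ)/def2-SVP in the gas phase. How far have the forming bonds come at the transition state, measured by bond order? The two forming bonds have made 23% of their change in bond order at the transition state, on average: by that measure (under 40% early, over 60% late) it is early; where it lies on the way, in per cent of the stretch, is another measure. The path has a single stage.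

C8 and C9, along with C5 and C4, are the pairs to read again at the next point on the path: at 76% of the stretch of the path in which the bonds change, the electronic energy at B3LYP-D3(BJ)/def2-SVP in the gas phase is 26.9 kcal/mol below the complex of the two partners, with C8-C9 at 1.98 Å (bond order 0.72), C5-C4 at 1.63 Å (0.92). The path goes on beyond the point at 76% of that stretch: the energy there is still 32.9 kcal/mol above the minimum at the product end of the path. The calculation gives a reaction energy that comes to -59.8 kcal/mol in electronic energy between the minima at the two ends of the path at B3LYP-D3(BJ)/def2-SVP in the gas phase.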